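Notes to self on `C=C(C)C(C)[NH:5]C.[N:8]#[N:6]>>C=C(C)C(C)[N:5](C)/[N:8]=[N:6]\[H]`. The forecaster could see the two drawn reactants, `C=C(C)C(C)[NH:5]C` and `[N:8]#[N:6]`, the drawn product `C=C(C)C(C)[N:5](C)/[N:8]=[N:6]\[H]`, the list of bonds that change, and the method and medium. It could see nothing of the saddle point's geometry and no energy.

What the drawings say. In the reactant N5 carries H5, a methyl group and a branched carbon chain with an alkene in it. In the product N5 is bonded to N8 and the former H5 sits on N6. So N5-N8 forms, N6-H5 forms, and N5-H5 breaks. The triple bond of the dinitrogen reactant is drawn as a double bond in the product. The reacting atoms N5, H5, N6 and N8 make a ring of four at the transition state.

The forecaster's reasoning, in brief. The forecaster reasoned that a ring of four reacting atoms should be costly in itself. It reasoned that the dinitrogen triple bond is exceptionally strong, and that dinitrogen would therefore be a poor partner both for the lone pair on the amine nitrogen and for the migrating hydrogen. The forecaster argued from a count of bonds that the new nitrogen-nitrogen single bond would be weak, and that the product should lie above the reactants by a wide margin. From that the forecaster concluded that the transition state should be late, and that it would look like the product. It expected the new nitrogen-nitrogen contact to be near a single bond in length, and it expected the hydrogen to be largely handed over. The forecaster thought the alkyl groups on the amine nitrogen would help the attack only slightly, and that the alkene would stay out of the matter. The barrier was expected to be very high.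

Now the calculation, geometry before energies. The saddle point has 1.16 Å for N6-H5 and 2.00 Å for N5-N8 and 1.65 Å for N5-H5 at the transition state. A convention before the bond orders: by bond order is meant the Wiberg bond order in the IAO basis, by charge the IAO charge, at B3LYP-D3(BJ)/def2-SVP on the data set's geometries. The calculation gives a bond order of 0.61 for N6-H5 at the transition state, a bond order of 0.59 for N5-N8 and a bond order of 0.29 for N5-H5. For the former triple bond it gives a bond order of 2.34 for N8-N6. On how far each has changed: N6-H5 stands at 68% of its change in bond order, and N5-N8 stands at 49% of its change in bond order. For the bond that breaks, N5-H5 stands at 69% of its change in bond order. As an average, the three forming and breaking bonds have made 62% of their change in bond order on average. The charges come out as H5 with a charge of 0.24 e and N5 with a charge of -0.31 e.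

For the energies, the convention: unless something else is named, an energy here is an electronic energy at B3LYP-D3/TZVP in the gas phase, and a barrier is counted from the separate reactants, each as the data set optimised it on its own. Bond orders and charges are ours, at B3LYP-D3(BJ)/def2-SVP on the geometries of the RGD1 data set; the energies are that set's own, at B3LYP-D3/TZVP; the set assigned the saddle point to this reaction with a trained classifier, and it reports no path followed from it at a DFT level. The calculation gives an 88.8 kcal/mol barrier in electronic energy at B3LYP-D3/TZVP in the gas phase (above the separate reactants, each as the data set optimised it on its own). For the two sides it gives a reaction energy of 48.1 kcal/mol in electronic energy at B3LYP-D3/TZVP in the gas phase (between the molecules of the two sides, each as the data set optimised it on its own). The way back has a reverse barrier in electronic energy at B3LYP-D3/TZVP in the gas phase (above the product as the data set optimised it on its own) that comes to 40.7 kcal/mol.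

The verdicts, item by item. On the position of the saddle point: the blind forecast that the transition state would be late holds: this is a late transition state. On the new bond to hydrogen: the blind forecast of 1.30 Å for N6-H5 at the transition state was 0.14 Å too long, which counts as a hit. On the new nitrogen-nitrogen bond: the forecast of 1.60 Å for N5-N8 was 0.40 Å too short. On the barrier: the blind forecast of 72.0 kcal/mol for the barrier in electronic energy at B3LYP-D3/TZVP in the gas phase (above the separate reactants, each as the data set optimised it on its own) was 16.8 kcal/mol too low. A second calculation, at the more reliable ωB97M-V/def2-TZVP//B3LYP-D3(BJ)/def2-SVP and with each molecule at its lowest located minimum, gives this step a forward barrier of 97.5 kcal/mol.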